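Bonds to make and break, by atom label, off this drawing: `N#CC[C:3]#[N+:1][S-:4].CC[C:7](C=O)=[CH2:6]>>CC[C@:7]1(C=O)[C:3](CC#N)=[N:1][S:4][CH2:6]1`. As drawn, from left to right, this step is a 1,3-dipolar cycloaddition of a nitrile sulfide to an alkene. Two bonds have to be made: C3-C7 and S4-C6. C3-N1 is triple on the left and double on the right, and C7-C6 drops to a single bond, with no bond gone outright. The left side holds two molecules. The nitrile sulfide has a formal plus charge on N1 and a formal minus charge on S4, and its carbon end, C3, bears a cyanomethyl group. The alkene is an aldehyde as well: C7 bears an ethyl group and the aldehyde group, and C6 is a bare methylene end. The right side holds one molecule, a five-membered ring of three carbons, one nitrogen and one sulfur. Its drawing carries no formal charges. The pairing as drawn joins the substituted alkene carbon C7 to C3 and the methylene end C6 to S4. C7 is a quaternary carbon on the right and a stereocentre, drawn as one of two mirror forms; neither molecule on the left has a stereocentre. Throughout this class two molecules become one; geometries, harmonic frequencies and energies are all computed at B3LYP-D3(BJ)/def2-SVP in the gas phase; the two reaction energies told here are taken between the separate, relaxed molecules of the two sides, as the product side's energy less the reactant side's; free energies are for ideal gases at 298.15 K, each species at 1 atm. This step's reaction energy is -44.4 kcal/mol in electronic energy and -27.0 kcal/mol in free energy: a correction of +17.4 kcal/mol. By itself the entropy term is +15.0 kcal/mol: of two molecules' translation and rotation only one molecule's is left in the product; the rest of the correction, +2.4 kcal/mol, is zero-point energy and thermal enthalpy. Whatever the class, over 22,021 computed steps in which two molecules become one, the largest with 28 non-hydrogen atoms, the corrections centre on a median of +18.1 kcal/mol, with four in five between +16.1 kcal/mol and +19.7 kcal/mol; a step of an unknown class can go by this: add 18.1 kcal/mol to its electronic reaction energy, give or take 2.0 kcal/mol. That margin comes from the classes counted, most of them cycloadditions, and does not hold for every class: many steps that join two molecules add only about 15 kcal/mol. Within the class, over 792 counted steps, the correction has its median at +17.5 kcal/mol; +16.2 kcal/mol to +18.8 kcal/mol holds four of five; this step's own correction lies inside that range. The reaction energy in free energy of a further step of this class is estimated by its electronic reaction energy plus 17.5 kcal/mol, the margin being 1.3 kcal/mol (how far that range reaches from its median); both margins are on the correction between the two kinds of energy, neither on the level's own error. This step by the coarser rule: -26.3 kcal/mol, against -27.0 kcal/mol from the calculation, a gap of 0.7 kcal/mol, inside that rule's margin of 2.0 kcal/mol. The class's rule, worked likewise: -44.4 kcal/mol plus 17.5 kcal/mol gives -26.9 kcal/mol, 0.1 kcal/mol from the computed -27.0 kcal/mol, inside the class's margin of 1.3 kcal/mol; here the class's rule comes nearer. This step's electronic reaction energy is better taken from ωB97M-V/def2-TZVP, which on the same geometries gives -52.5 kcal/mol.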